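`Fc1c[n:3][c:8]([N:6]=[N+:9]=[N-:1])s1`

In the reactant an azide group sits on C8, joined through N6, and the chain runs on through N9 to N1. N9 carries a formal plus charge and N1 a formal minus charge. C8 is a ring carbon with two heteroatoms as ring neighbours: N3 on one side, the ring sulfur on the other. The ring itself has five members: one sulfur, one nitrogen and three carbons. A fluorine stands on the ring carbon bonded to the sulfur, and a hydrogen on the ring carbon bonded to N3. N3 bears no substituent, and N1 is the open end of the azide chain. As drawn, the whole reaction is `Fc1c[n:3][c:8]([N:6]=[N+:9]=[N-:1])s1>>Fc1c[n:3]2[n:1][n:9][n:6][c:8]2s1`. As drawn, from left to right, this step is an azide-tetrazole ring closure.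

The drawing marks one new bond, N3-N1. It links the open end of the azide chain to the ring nitrogen, so the atoms N3, N1, N9, N6 and C8 end up in one ring. The product has two fused five-membered rings, and the new ring holds four nitrogens and one carbon. Three other bonds are worth watching on the way. C8-N6 joins the azide chain to the ring in the reactant and lies inside the new ring in the product. N9-N1 lies inside the azide chain in the reactant and inside the new ring in the product. C8-N3 belongs to the original ring and, as drawn, to the new ring as well.

For the bonds along the path, the charges are IAO charges and the bond orders are of Wiberg's kind, in the IAO basis. For the energies, the level is B3LYP-D3(BJ)/def2-SVP in the gas phase and the energies are given in electronic energy, unless something else is named; a barrier is counted from the minimum at the reactant end of the path.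

Where does the transition state lie? The transition state comes at 50% of the stretch of the path in which the bonds change. What are the length and the bond order of N3-N1 at that place on the path? 50% into the stretch of the path in which the bonds change, the electronic energy at B3LYP-D3(BJ)/def2-SVP in the gas phase stands at 23.9 kcal/mol above the minimum at the reactant end of the path; N3-N1 is 1.93 Å long (bond order 0.50). How high is the climb for this step? The path has a barrier of 23.9 kcal/mol in electronic energy above the minimum at the reactant end of the path at B3LYP-D3(BJ)/def2-SVP in the gas phase. Beside it stands a barrier of 21.6 kcal/mol in electronic energy above the minimum at the reactant end of the path at ωB97M-V/def2-TZVP//B3LYP-D3(BJ)/def2-SVP in the gas phase. Judged by how far the bond changes have come, the transition state is early. The path runs in one stage.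

Where on the stretch does the new bond N3-N1 reach the midpoint of its change? N3-N1 reaches half of its change at 59% of the stretch of the path in which the bonds change. Attention then returns to N3 and N1, the two atoms of the new bond. 100% into the stretch of the path in which the bonds change, the electronic energy at B3LYP-D3(BJ)/def2-SVP in the gas phase stands at 9.6 kcal/mol above the minimum at the reactant end of the path; N3-N1 is 1.41 Å long (bond order 1.12). At 100% of that stretch the path is not yet at its end: the energy there lies 3.0 kcal/mol above the minimum at the product end of the path. The step has a 6.6 kcal/mol reaction energy in electronic energy between the minima at the two ends of the path at B3LYP-D3(BJ)/def2-SVP in the gas phase. On the same geometries the more reliable ωB97M-V/def2-TZVP gives this step a reaction energy of -0.6 kcal/mol.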